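Read from the left of `c1cc([C:1]2=[CH:2][CH:5]=[CH:9][C@@H:8]2[SiH3:6])co1>>c1cc([C@:1]2([SiH3:6])[CH:8]=[CH:9][CH:5]=[CH:2]2)co1`, the reacting atoms carry two different groups: C8 bears a silyl group and one hydrogen, and its ring neighbour C1 bears a furyl group, joined through the beta carbon of the furan. As drawn, from left to right, this step is a [1,5]-sigmatropic shift of a silyl group around a cyclopentadiene ring. The reactant is a cyclopentadiene in which C8 is the one saturated ring carbon; the five ring atoms run C1, C2, C5, C9, C8 and back to C1. Its two ring double bonds are C1-C2 and C5-C9, and C2-C5 between them is single. The silicon atom Si6 carries three hydrogens and is bonded to the ring at C8 alone. C1 bears no hydrogen, whereas C2, C5 and C9 each bear one. The furan ring stands outside the bonds that change: its oxygen and its four carbons keep their connections on both sides of the arrow. Si6-C1 forms and Si6-C8 breaks in the same step. C8-C9 rises to a double bond, and C2-C5 rises to a double bond. C1-C2 drops to a single bond, and C5-C9 drops to a single bond. The product `[SiH3:6][C:1]1(c2ccoc2)[CH:8]=[CH:9][CH:5]=[CH:2]1` is again a cyclopentadiene, now with C1 as its saturated ring carbon, bearing the silyl group and the furyl group on one atom, while C8 bears its hydrogen alone. Electronic energies in the gas phase, barriers from the reactant at its lowest located minimum; both levels on geometries from B3LYP-D3(BJ)/def2-SVP. 15.0 kcal/mol at M06-2X/def2-TZVP, 15.6 kcal/mol at ωB97M-V/def2-TZVP: this step's barrier moves by +0.6 kcal/mol between the two. For that change the class's median is +1.0 kcal/mol over 212 steps computed alike; eight of ten lie between +0.7 kcal/mol and +1.1 kcal/mol; this step lies under the lower end of that span. The barrier at M06-2X/def2-TZVP with the class's median added came within 0.3 kcal/mol of the barrier at ωB97M-V/def2-TZVP in eight of ten or more of these steps: allow for as much on a next step of the class. This step's own sum, 16.0 kcal/mol, misses its barrier at ωB97M-V/def2-TZVP by 0.4 kcal/mol: more than the allowance.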